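`[CH:8]#[N+:7][CH2-:5].NC(=O)[CH:4]=[CH2:1]>>NC(=O)[C@H:4]1[CH2:5][N:7]=[CH:8][CH2:1]1`

`C[C:8]#[N+:7][CH2-:5].NC(=O)[CH:4]=[CH2:1]>>C[C:8]1=[N:7][CH2:5][C@@H:4](C(N)=O)[CH2:1]1`

Taken from left to right as drawn, each of the two reactions is a 1,3-dipolar cycloaddition of a nitrile ylide to an alkene.

Both the hydrogen member and the methyl member take the same alkene, with its amide group on C4, and both join it to a nitrile ylide whose chain of reacting atoms is C8, N7, C5. On the left-hand side of each reaction stand these two separate molecules, the ylide with formal charges on N7 and C5 and a triple bond at N7. On the right-hand side stands one molecule, a five-membered ring of C1, C4, C5, N7 and C8 with no formal charges. Two bonds form, C8-C1 and C5-C4, and C1-C4 drops to a single bond. The triple bond at N7 is a double bond on the right-hand side. The changed group stands on C8: a hydrogen atom in the hydrogen member, a methyl group in the methyl member. On the left-hand side it is attached to the triple-bonded carbon, on the right-hand side to the ring carbon doubly bonded to N7; on both sides it sits directly on an atom whose bonds change.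

Structures are not part of the comparison: reactants and products are those optimised at B3LYP-D3(BJ)/def2-SVP for both levels; neither the kind of energy nor the medium changes: each number is an electronic reaction energy in the gas phase; a difference of 1.0 kcal/mol or less is too close to call; above that, the lower reaction energy is the more negative or less positive one; one definition serves both members: right-hand side less left-hand side, taken between the separate, relaxed molecules of the two sides.

The reaction energies at B3LYP-D3(BJ)/def2-SVP are -70.6 kcal/mol (the hydrogen member) and -72.2 kcal/mol (the methyl member), so that the methyl member lies 1.6 kcal/mol lower.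

The hydrogen member has a reaction energy of -66.2 kcal/mol at B3LYP-D3(BJ)/def2-TZVP, the methyl member one of -67.7 kcal/mol; the methyl member's reaction energy is the lower of the two, by 1.5 kcal/mol.

The difference, the methyl member's reaction energy less the hydrogen member's, is what a formal exchange would cost or give: the methyl member's reaction forwards together with the hydrogen member's backwards.

As the level changes, the hydrogen member's reaction energy shifts by +4.4 kcal/mol, the methyl member's by +4.5 kcal/mol; the difference reads -1.6 kcal/mol at B3LYP-D3(BJ)/def2-SVP and -1.5 kcal/mol at B3LYP-D3(BJ)/def2-TZVP and so changes by 0.1 kcal/mol.

The count for this class covers 328 pairs built from 315 reactions: a pair's difference changes by a median of 0.5 kcal/mol, against 5.0 kcal/mol for a reaction energy alone, both as sizes; in eight pairs out of ten the change is 1.1 kcal/mol or less; a lower member is named at B3LYP-D3(BJ)/def2-SVP in 225 pairs; at B3LYP-D3(BJ)/def2-TZVP that member stays lower in 195, gives way in none, and the call is too close in 30; this pair is one of the pairs counted for the class.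

Looking ahead to the next pair of this class, take the difference as it stands at B3LYP-D3(BJ)/def2-SVP and use that value at B3LYP-D3(BJ)/def2-TZVP: eight pairs out of ten stay within 1.1 kcal/mol; of the 225 ranked pairs the ranking survives in 195; one reaction energy alone shifts by 5.0 kcal/mol in the median, at least double the 0.5 kcal/mol of a difference; the accuracy of either level is not what these counts test.

This pair's own difference changes by 0.1 kcal/mol between the two settings, within the rule's 1.1 kcal/mol; the ranking is the same both times: the methyl member lies lower at B3LYP-D3(BJ)/def2-SVP and at B3LYP-D3(BJ)/def2-TZVP.

How often such an estimate holds was counted on some computed cases of the class; for further cases it may hold less often.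

On the same geometries the more reliable ωB97M-V/def2-TZVP gives reaction energies of -76.7 kcal/mol for the hydrogen member and -78.9 kcal/mol for the methyl member.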